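The bonds to be made in `CO[C:5](C)=[C:4]=O.C[C:3](F)=[C:1]=O>>CO[C@:5]1(C)[C:4](=O)[C@:3](C)(F)[C:1]1=O` are C5-C1 and C4-C3. C5-C4 drops to a single bond, and C3-C1 drops to a single bond. C5 carries the methoxy group and a methyl group, while C3 carries the fluorine and a methyl group. The product as drawn holds a four-membered ring with two ketone groups across it from each other.

The step drawn here, read from left to right, is a [2+2] cycloaddition of two ketenes to a cyclobutane-1,3-dione.

Two questions are open. How high is the saddle point that the two molecules have to pass? And does that height stay one number when the kind of energy changes?

The height comes first, and it needs a convention: unless something else is named, an energy here is an electronic energy at ωB97M-V/def2-TZVP on geometries from B3LYP-D3(BJ)/def2-SVP in the gas phase, and a barrier is counted from the separated molecules. For this pair, the calculation finds a barrier in electronic energy above the separated molecules at ωB97M-V/def2-TZVP//B3LYP-D3(BJ)/def2-SVP in the gas phase that comes to 2.5 kcal/mol.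

That settles the height for the bare electronic energy, and the second question now begins. The first term to bring in is the zero-point energy of the vibrations. The saddle point then stands at a barrier in electronic energy with zero-point energy above the separated molecules at ωB97M-V/def2-TZVP//B3LYP-D3(BJ)/def2-SVP in the gas phase that comes to 3.5 kcal/mol.

Enthalpy is the next kind of energy. The enthalpy of activation is the heat content of the saddle point minus that of the separated molecules, at constant pressure, with vibrations and thermal motion counted in. Here it appears as a barrier in enthalpy above the separated molecules at ωB97M-V/def2-TZVP//B3LYP-D3(BJ)/def2-SVP in the gas phase that comes to 2.9 kcal/mol. Going from electronic energy to enthalpy at B3LYP-D3(BJ)/def2-SVP in the gas phase moves the barrier, counted from the separated molecules, by 0.4 kcal/mol, which counts as about the same.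

What happens when the measure is free energy? In its harmonic form, the saddle point comes out with a barrier in free energy (harmonic, 1 atm) above the separated molecules at ωB97M-V/def2-TZVP//B3LYP-D3(BJ)/def2-SVP in the gas phase that comes to 16.9 kcal/mol. Going from electronic energy to free energy (harmonic, 1 atm) at B3LYP-D3(BJ)/def2-SVP in the gas phase raises the barrier, counted from the separated molecules, by 14.4 kcal/mol.

Does the treatment of the low modes move this figure? With the low modes after Grimme, the computed value is a barrier in free energy (low modes after Grimme, 1 atm) above the separated molecules at ωB97M-V/def2-TZVP//B3LYP-D3(BJ)/def2-SVP in the gas phase that comes to 17.2 kcal/mol. Going from electronic energy to free energy (low modes after Grimme, 1 atm) at B3LYP-D3(BJ)/def2-SVP in the gas phase raises the barrier, counted from the separated molecules, by 14.8 kcal/mol.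

One question is left, the standard state. A concentration now takes the place of a pressure, and both treatments of the low modes have to be looked at again. The harmonic treatment gives a barrier in free energy (harmonic, 1 M) above the separated molecules at ωB97M-V/def2-TZVP//B3LYP-D3(BJ)/def2-SVP in the gas phase that comes to 15.0 kcal/mol. Going from electronic energy to free energy (harmonic, 1 M) at B3LYP-D3(BJ)/def2-SVP in the gas phase raises the barrier, counted from the separated molecules, by 12.5 kcal/mol. The treatment after Grimme gives a barrier in free energy (low modes after Grimme, 1 M) above the separated molecules at ωB97M-V/def2-TZVP//B3LYP-D3(BJ)/def2-SVP in the gas phase that comes to 15.3 kcal/mol. Going from electronic energy to free energy (low modes after Grimme, 1 M) at B3LYP-D3(BJ)/def2-SVP in the gas phase raises the barrier, counted from the separated molecules, by 12.9 kcal/mol.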